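`CC(=O)[N-:1][N+:4](C)=[CH2:5].CO[CH:3]=[CH2:2]`

Two new bonds have to be made here: C5-C2 forms and N1-C3 forms. No bond is broken outright. Within the two partners, C5-N4 drops to a single bond and C2-C3 drops to a single bond.

The first partner is `CC(=O)[N-:1][N+:4](C)=[CH2:5]`. Its N1 carries the formal negative charge and the acetyl group, N4 carries the formal positive charge and a methyl group, and C5 is a methylene end. The second partner is `CO[CH:3]=[CH2:2]`, in which C3 bears the methoxy group and C2 is the methylene end. C5 joins C2 and N1 joins C3, so a ring closes, and the product `CO[C@H:3]1[N:1](C(C)=O)[N:4](C)[CH2:5][CH2:2]1` is a five-membered ring with two neighbouring nitrogen atoms and the methoxy group on the carbon next to the acylated nitrogen. The saddle point that was located has the endo shape.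

For somebody who wants to quote a barrier for this ring closure, the questions are practical ones. How high is the barrier at the level where the structures were optimised? What do the other levels give as single points on those same structures? How far does each of them stand from the starting value?

A word on conventions comes before any energy: the level is B3LYP-D3(BJ)/def2-SVP in the gas phase and the energies are given in electronic energy, unless something else is named; a barrier is counted from the separated molecules.

Now the barriers, level by level: the barrier in electronic energy above the separated molecules in the gas phase, always with the saddle point and the minima on both sides as optimised at B3LYP-D3(BJ)/def2-SVP, comes to 5.2 kcal/mol at B3LYP-D3(BJ)/def2-SVP, 9.3 kcal/mol at M06-2X/6-311+G(d,p) and 11.0 kcal/mol at ωB97X-D/def2-TZVP.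

The reaction energies come next. The geometry's own level yields a -49.2 kcal/mol reaction energy in electronic energy between the separate, relaxed molecules of the two sides at B3LYP-D3(BJ)/def2-SVP in the gas phase. The second level returns a -51.6 kcal/mol reaction energy in electronic energy between the separate, relaxed molecules of the two sides at M06-2X/6-311+G(d,p)//B3LYP-D3(BJ)/def2-SVP in the gas phase. From the third level comes a -50.0 kcal/mol reaction energy in electronic energy between the separate, relaxed molecules of the two sides at ωB97X-D/def2-TZVP//B3LYP-D3(BJ)/def2-SVP in the gas phase.

That leaves the shifts of the barrier, in the same order of levels. Set against B3LYP-D3(BJ)/def2-SVP, M06-2X/6-311+G(d,p)//B3LYP-D3(BJ)/def2-SVP raises the barrier, counted from the separated molecules, by 4.1 kcal/mol, both in electronic energy in the gas phase. Set against B3LYP-D3(BJ)/def2-SVP, ωB97X-D/def2-TZVP//B3LYP-D3(BJ)/def2-SVP raises the barrier, counted from the separated molecules, by 5.8 kcal/mol, both in electronic energy in the gas phase.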